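`COC[C:4](C1OCCO1)=[O+:5][BH3-:3]`

H3-C4 has to form and B3-H3 has to break. Those are the two bonds drawn as made and lost here, and H3 sits in both of them, so H3 is the atom to watch. The step as drawn, labels on the reacting atoms: `COC[C:4](C1OCCO1)=[O+:5][BH3-:3]>>COC[C@H:4](C1OCCO1)[O:5][BH2:3]`. As drawn, from left to right, this step is a hydride shift from boron to carbon in the Lewis adduct of a borane and a carbonyl compound.

Reading the left side. C4 is the carbonyl carbon: it is drawn with a double bond to O5 and carries two groups, a methoxymethyl group and a dioxolane ring. That ring has five members, two of them oxygens, and it is attached through the ring carbon that stands between those two oxygens. O5 bears a formal plus charge and is bonded to B3. B3 bears a formal minus charge and holds three hydrogens, H3 among them. So C4, O5, B3 and H3 make a chain in the left structure, with C4 and H3 at its two ends.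

Reading the right side. C4 now holds the former H3 and has become a stereocentre, drawn with one configuration. C4-O5 drops to a single bond. O5 is still attached to B3, and B3 keeps two hydrogens. The formal charges on O5 and B3 are gone, and the whole structure is drawn neutral. The methoxymethyl group and the dioxolane ring look the same on both sides.

Conventions for these notes: here the level is B3LYP-D3(BJ)/def2-SVP in the gas phase, energies are told in electronic energy and a barrier is measured from the minimum at the reactant end of the path, save where something else is named. Also, bond orders are Wiberg bond orders in the IAO basis.

Where does the transition state lie? The transition state comes at 1% of the stretch of the path in which the bonds change. How far have the bond changes come there? Judged by how far the bond changes have come at the transition state, 5% on average (under 40% early, over 60% late), the transition state is early; the per cent of the stretch says where it lies on the way, which is another measure.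

How high is the barrier? The calculation gives a 12.7 kcal/mol barrier in electronic energy above the minimum at the reactant end of the path at B3LYP-D3(BJ)/def2-SVP in the gas phase. Beside it stands an 11.5 kcal/mol barrier in electronic energy above the minimum at the reactant end of the path at ωB97M-V/def2-TZVP//B3LYP-D3(BJ)/def2-SVP in the gas phase. The path runs in one stage.

Now the two bonds at H3, B3-H3 and H3-C4, on the computed path: once 1% of the stretch of the path in which the bonds change lies behind, the electronic energy at B3LYP-D3(BJ)/def2-SVP in the gas phase has come to 12.7 kcal/mol above the minimum at the reactant end of the path; H3-C4 measures 2.17 Å (bond order 0.04), B3-H3 measures 1.24 Å (0.91).

Then B3-H3 and H3-C4 again: once 51% of that stretch lies behind, the energy has come to -10.1 kcal/mol; H3-C4 measures 1.19 Å (bond order 0.66), B3-H3 measures 1.53 Å (0.23).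

The path goes on beyond the point at 51% of that stretch: the energy there is still 30.5 kcal/mol above the minimum at the product end of the path. For the step as a whole the calculation has a reaction energy that comes to -40.6 kcal/mol in electronic energy between the minima at the two ends of the path at B3LYP-D3(BJ)/def2-SVP in the gas phase.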